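What could the forecaster see? It saw the structures, the bonds that change, the level and the medium. It could see no number of the calculation.

The step as drawn is `CO[c:2]1o[cH:6][cH:5][cH:8]1.Fc1cc(F)cc([CH:4]=[O:7])c1>>CO[C@@:2]12O[C@@H:6]([CH:5]=[CH:8]1)[O:7][C@H:4]2c1cc(F)cc(F)c1`. The step drawn here, read from left to right, is a hetero-Diels-Alder reaction of a diene with a heterodienophile. Partner A is `CO[c:2]1[cH:8][cH:5][cH:6]o1`, which bears C2, C5, C6 and C8, and partner B is `[O:7]=[CH:4]c1cc(F)cc(F)c1`, which bears C4 and O7.

Partner A is a ring of five atoms. C2 carries the methoxy group, and C6 is the other carbon bonded to the ring oxygen. C4 and O7 are the carbon and oxygen of the aldehyde group of partner B. Two bonds form, C2-C4 and C6-O7, and they close the bicyclic product. C8-C5 rises to a double bond in the product, and C4-O7 drops to a single bond.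

Which lengths would the structures suggest? The forecaster mistakenly reasoned that the methoxy group would make C2 strongly nucleophilic, whereas such a donor makes the far end of the diene, C6, the nucleophilic one. It reasoned that the two fluorine atoms would make C4 more electrophilic. It expected C2-C4 to be fairly developed at the transition state. It expected C6-O7 to remain long, since the oxygen would be approaching a carbon still held in a delocalised system.

Which barrier and which look of the transition state would follow? The forecaster reasoned that partner A would have to give up the stabilisation of its ring. It reasoned that a carbonyl double bond would be traded for a bicyclic acetal. It expected the loss of translational and rotational entropy to add a penalty in free energy. It expected the pyramidalising of both ends of the diene to add a further cost in distortion. The forecaster inferred one figure for the barrier in free energy from these costs. The forecaster judged the transition state to be central, since one bond would have progressed and the other would lag.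

What does the step cost from end to end? Here the level is ωB97M-V/def2-TZVP//B3LYP-D3(BJ)/def2-SVP in the gas phase, energies are told in free energy (harmonic, 1 atm) and a barrier is measured from the separated molecules, save where something else is named. The calculation places a 15.2 kcal/mol reaction energy in free energy (harmonic, 1 atm) between the separate, relaxed molecules of the two sides at ωB97M-V/def2-TZVP//B3LYP-D3(BJ)/def2-SVP in the gas phase.

What goes into reaching the transition state? The electronic cost splits into the distortion of each partner and the interaction between them. The electronic distortion energy of partner A at B3LYP-D3(BJ)/def2-SVP in the gas phase, 31.8 kcal/mol, is larger than that of partner B, 17.5 kcal/mol. The 31.8 kcal/mol of electronic energy to distort partner A, the 17.5 kcal/mol of electronic energy to distort partner B and the electronic interaction energy of -27.7 kcal/mol between them add up to the barrier of 21.6 kcal/mol in electronic energy above the separated molecules at B3LYP-D3(BJ)/def2-SVP in the gas phase.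

And how high is the barrier in free energy? The climb comes out as a 37.1 kcal/mol barrier in free energy (harmonic, 1 atm) above the separated molecules at ωB97M-V/def2-TZVP//B3LYP-D3(BJ)/def2-SVP in the gas phase. The blind forecast of 30.0 kcal/mol for the barrier in free energy (harmonic, 1 atm) above the separated molecules at ωB97M-V/def2-TZVP//B3LYP-D3(BJ)/def2-SVP in the gas phase lies 7.1 kcal/mol under the calculated value.

Which way does charge move between the partners? The frontier orbitals in question are the HOMO of partner A at -5.5 eV at B3LYP-D3(BJ)/def2-SVP and the LUMO of partner B at -2.4 eV at B3LYP-D3(BJ)/def2-SVP. The gap from the HOMO of partner B to the LUMO of partner A at B3LYP-D3(BJ)/def2-SVP, 8.1 eV, is larger than the gap from the HOMO of partner A to the LUMO of partner B at B3LYP-D3(BJ)/def2-SVP, 3.1 eV. The bond orders are of Wiberg's kind, in the IAO basis and the charges are IAO charges, at B3LYP-D3(BJ)/def2-SVP. Partner A has given up 0.34 e of charge at the transition state, and partner B has taken up 0.34 e of charge at the transition state.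

How long are the two new bonds? For scale, they finish with a C2-C4 distance of 1.60 Å at the product end of the path and a C6-O7 distance of 1.46 Å. The optimised structure of the saddle point has a C2-C4 distance of 1.95 Å at the transition state. The forecast of 1.98 Å for C2-C4 is 0.03 Å longer than the calculated value and counts as a hit. At the oxygen end of the new ring stands a C6-O7 distance of 1.92 Å. The forecast of 2.45 Å for C6-O7 is 0.53 Å longer than the calculated value.

How far have the bonds come? The two new bonds appear as C2-C4 with a bond order of 0.51 and C6-O7 with a bond order of 0.43. The ring of partner A carries C8-C5 with a bond order of 1.63, C2-C8 with a bond order of 1.15 and C5-C6 with a bond order of 1.22. Partner B carries C4-O7 with a bond order of 1.32. C2-C4 has made 57% of its change in bond order, and C6-O7 has made 48% of its change in bond order. On average the two forming bonds stand at 52% of their change in bond order, with a synchronicity of 0.91 at the transition state. The path has a single stage.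

The blind forecast that the transition state would be central holds: this is a central transition state.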